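Start with what the forecaster could see, and what not. It had the drawn reaction, `C[NH:6][NH:1][C:2](C)(C)[CH2:9]C>>C/[N:6]=[NH+:1]/[C-:2](C)C.C[CH3:9]`, the bonds that change, the method and the medium. It had no energy, no length and no bond order from the calculation. You are in the same position for the next few minutes, so look at the structures with me.

The reactant is `C[CH2:9][C:2](C)(C)[NH:1][NH:6]C`. N6 bears a methyl group and the hydrogen H6. N1 is its neighbour, and N1 is joined to C2. C2 bears two methyl groups and the ethyl group, whose methylene carbon is C9. What has to happen? N6-H6 breaks, C2-C9 breaks, and C9-H6 forms. The ethyl group takes up H6 and departs as `CC`. What stays is `C/[N:6]=[NH+:1]/[C-:2](C)C`, drawn with a double bond between the two nitrogen atoms, a positive formal charge on N1 and a negative formal charge on C2.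

Now the reasoning from the structures alone. The forecaster pictured the hydrogen passing from N6 to C9 through a cramped cyclic array of H6, N6, N1, C2 and C9. It reasoned that such a tight arrangement should cost more than a relaxed transfer of hydrogen through a wider ring. The forecaster judged the charged fragment to be a poor place to end up, and it thought that two methyl groups would do nothing to steady the negative carbon. It reasoned that ethane should not make up for this. From a costly product the forecaster inferred that the transition state would be late. It therefore expected C2-C9 to be stretched a good way beyond a single bond at that point, and it expected C9-H6 to stand only somewhat above the length of a finished bond from carbon to hydrogen. For the barrier the forecaster guessed a value typical of constrained fragmentations that give charged products.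

So much for looking. What does the optimised geometry say? Take the carbon-carbon bond. The calculation starts from C2-C9 at 1.55 Å at the reactant end of the path and arrives at C2-C9 at 2.48 Å at the transition state. On this distance, the forecast of 2.25 Å for C2-C9 came out 0.23 Å too short.

Next, the bond that takes up the hydrogen. At the saddle point you find C9-H6 at 1.51 Å, to be set beside C9-H6 at 1.10 Å at the product end of the path. The blind forecast of 1.45 Å for C9-H6 at the transition state came out 0.06 Å too short, which counts as a hit. The bond that gives the hydrogen away goes from N6-H6 at 1.02 Å at the reactant end of the path to N6-H6 at 1.21 Å at the transition state.

Which motion carries the system over the top? The saddle point has a single imaginary frequency of 1094i cm-1. In that mode, C9-H6 makes up 57% of the stretching of the three forming and breaking bonds in the imaginary mode, and N6-H6 makes up 42% of the stretching of the three forming and breaking bonds in the imaginary mode. For the carbon-carbon bond, C2-C9 makes up 1% of the stretching of the three forming and breaking bonds in the imaginary mode.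

How far has each bond come? A word on definitions: charges are IAO charges and bond orders are Wiberg bond orders in the IAO basis, at B3LYP-D3(BJ)/def2-SVP. By that count, C2-C9 has made 67% of its change in bond order at the transition state. For the two bonds to the hydrogen, N6-H6 has made 40% of its change in bond order, and C9-H6 has made 39% of its change in bond order. Over all of them, the three forming and breaking bonds have made 49% of their change in bond order on average. Concerning the place of the saddle point along the path, the blind forecast that the transition state would be late does not hold: the transition state is central.

You may also ask where the charge goes. The departing carbon is C9, and the computed values are C9 with a charge of -0.25 e at the reactant end of the path and C9 with a charge of -0.46 e at the transition state. For its former partner they are C2 with a charge of 0.16 e at the reactant end of the path and C2 with a charge of 0.14 e at the transition state.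

Last, the height of the climb. The convention comes with it: the level is M06-2X/def2-TZVP//B3LYP-D3(BJ)/def2-SVP in the gas phase and the energies are given in electronic energy, unless something else is named; a barrier is counted from the minimum at the reactant end of the path. From end to end the step shows a reaction energy in electronic energy between the minima at the two ends of the path at M06-2X/def2-TZVP//B3LYP-D3(BJ)/def2-SVP in the gas phase that comes to 30.5 kcal/mol. How high is the top? The computed path has a barrier in electronic energy above the minimum at the reactant end of the path at M06-2X/def2-TZVP//B3LYP-D3(BJ)/def2-SVP in the gas phase that comes to 71.0 kcal/mol. In energy, then, the blind forecast of 58.0 kcal/mol for the barrier in electronic energy above the minimum at the reactant end of the path at M06-2X/def2-TZVP//B3LYP-D3(BJ)/def2-SVP in the gas phase came out 13.0 kcal/mol too low.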